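I start with the drawings. The dipole partner is `[S-:4][N+:7]#[C:5]c1ccc(Cl)cc1`. A para-chlorophenyl ring sits on C5. N7 stands between C5 and S4, with the positive formal charge on N7 and the negative one on S4. That partner stays the same in both reactions. The alkyne changes: `[CH:2]#[C:1]C` in one, `[CH:2]#[C:1]c1ccoc1` in the other. Both alkynes are terminal, and C2 carries a hydrogen in each. The varied group stands on C1: a methyl group or a 3-furyl ring. C1 is an atom that gains a bond. The change therefore sits right on a reacting atom. I fix the connections from the labels. Two bonds form: C5-C1 and S4-C2. The product `Cc1csnc1-c1ccc(Cl)cc1` has a five-membered ring, and so does `Clc1ccc(-c2nscc2-c2ccoc2)cc1`.

The forecaster reasoned that a methyl group would offer no pi system. It expected conjugation of the 3-furyl ring with the triple bond to narrow the frontier gap on both sides. It reasoned that this ring could delocalize charge or radical character as the alkyne bends. It also thought a conjugated alkyne would be easier to distort from linearity. The forecaster expected the 3-furyl member to have the lower barrier and guessed a size for the gap.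

The level is ωB97M-V/def2-TZVP//B3LYP-D3(BJ)/def2-SVP in the gas phase and the energies are given in electronic energy, unless something else is named; a barrier is counted from the separated molecules. On the order of the two members: the blind forecast that the 3-furyl member would have the lower barrier holds: the barrier in electronic energy above the separated molecules at ωB97M-V/def2-TZVP//B3LYP-D3(BJ)/def2-SVP in the gas phase for the methyl member, 13.3 kcal/mol, is higher than that for the 3-furyl member, 10.3 kcal/mol. The blind forecast of 2.0 kcal/mol for the gap by which the 3-furyl member would lie below the other, both barriers taken in electronic energy above the separated molecules at ωB97M-V/def2-TZVP//B3LYP-D3(BJ)/def2-SVP in the gas phase, came out 1.0 kcal/mol too small, which counts as a hit. Going from one member to the other, the barrier in electronic energy above the separated molecules at ωB97M-V/def2-TZVP//B3LYP-D3(BJ)/def2-SVP in the gas phase of the 3-furyl member lies 3.0 kcal/mol below that of the methyl member.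

Now I look inside each transition state, and I need a yardstick for the bonds. By bond order is meant the Wiberg bond order in the IAO basis, at B3LYP-D3(BJ)/def2-SVP. I begin with C5-C1, at the atom that bears the changed group. Then I take S4-C2, at the terminal carbon. How far has each bond come in the two members? The two members are about the same in the mean share of their change in bond order that the two forming bonds have made, the share of its change in bond order that C5-C1 has made and the share of its change in bond order that S4-C2 has made, all at the transition state. Where on the path do the two saddle points stand? The transition state is early in both members. Within the methyl member, how do the two new bonds compare? S4-C2 and C5-C1 are about equally far along at the transition state of the methyl member. How evenly do they form across the pair? The synchronicity at the transition state of the 3-furyl member, 0.81, is smaller than that at the transition state of the methyl member, 0.95.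

Next I go to the end of the step, where each five-membered ring stands closed. The reaction energy in electronic energy between the separate, relaxed molecules of the two sides at ωB97M-V/def2-TZVP//B3LYP-D3(BJ)/def2-SVP in the gas phase for the methyl member, -84.4 kcal/mol, is higher than that for the 3-furyl member, -86.0 kcal/mol.

One check remains. I look at the two barriers once more, on the method that gave the geometries. The barrier in electronic energy above the separated molecules at B3LYP-D3(BJ)/def2-SVP in the gas phase for the 3-furyl member, 6.8 kcal/mol, is lower than that for the methyl member, 9.9 kcal/mol.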